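What could the forecaster see? Only the two drawn structures, the list of bonds that change, and the question. It saw no energy, no length, no frequency. I start from the same place.

The reactant is `N[c:7]1[o:8][cH:1][n:6][cH:3]1`. I see a ring of five atoms, with an amino group on C7. The product is `N[C:7](=[O:8])[C@@H:3]1[N:6]=[CH:1]1`. Now the ring has three atoms: C3, N6 and C1. C7 sits outside it and carries both the amino group and O8. So two bonds must change as drawn. C1-O8 breaks. C3-C1 forms. The reacting atoms C1, O8, C7 and C3 make a ring of four atoms at the saddle point.

Now the forecast. The forecaster reasoned that the product would sit high above the reactant. It reasoned that the transition state should therefore be late. The forecaster argued that opening the stabilised ring and closing a small one in a single motion should cost a great deal. It thought that the amino group on C7 might help somewhat by pushing electron density toward the forming carbonyl, so that the barrier should not go beyond its guess. For the geometry, the forecaster expected C1-O8 to be considerably stretched. It expected C3-C1 to be fairly short already.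

I turn to the calculation, geometry first. I want the end points for scale. The calculation gives C1-O8 measuring 1.37 Å at the reactant end of the path. It gives C3-C1 measuring 1.45 Å at the product end of the path. Between them, the saddle point shows C3-C1 at 1.94 Å and C1-O8 at 2.10 Å at the transition state. It carries a single imaginary frequency of 844i cm-1. Which stretch moves in that mode? The calculation finds that of the stretching of the two forming and breaking bonds in the imaginary mode, C3-C1 makes up 88%.

How far has each bond come? A convention is needed: the charges are IAO charges and the bond orders are of Wiberg's kind, in the IAO basis, at B3LYP-D3(BJ)/def2-SVP. By the calculation, C1-O8 has covered 77% of the way to its product bond order at the transition state. By the same count, C3-C1 has covered 36% of the way to its product bond order. I note the sequence: along the path C1-O8 changes before C3-C1. And the shape of the path: the path runs in one stage. On the average of the pair, the two forming and breaking bonds have made 57% of their change in bond order on average at the transition state.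

Where does the charge go? I look at O8. The calculation gives a charge of -0.27 e on O8 at the reactant end of the path and then a charge of -0.52 e on O8 at the transition state. The neighbouring bond answers with a C7-O8 bond order of 1.39.

Now the energies. Another convention: unless something else is named, an energy here is an electronic energy at ωB97M-V/def2-TZVP on geometries from B3LYP-D3(BJ)/def2-SVP in the gas phase, and a barrier is counted from the minimum at the reactant end of the path. The calculation gives a reaction energy of 24.2 kcal/mol in electronic energy between the minima at the two ends of the path at ωB97M-V/def2-TZVP//B3LYP-D3(BJ)/def2-SVP in the gas phase. For the climb, the calculation finds that the same saddle point gives a barrier in electronic energy above the minimum at the reactant end of the path in the gas phase of 81.0 kcal/mol at B3LYP-D3(BJ)/def2-SVP, 81.9 kcal/mol at M06-2X/def2-TZVP and 79.2 kcal/mol at ωB97M-V/def2-TZVP.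

I go through the guesses one by one. On the forming bond: the blind forecast of 1.95 Å for C3-C1 at the transition state came out 0.01 Å too long, which counts as a hit. On the breaking bond: the forecast of 2.10 Å for C1-O8 came out exactly right, which counts as a hit. On the place of the saddle point along the path: the blind forecast that the transition state would be late does not hold: the saddle point is central. On the height: the blind forecast of 62.0 kcal/mol for the barrier in electronic energy above the minimum at the reactant end of the path at ωB97M-V/def2-TZVP//B3LYP-D3(BJ)/def2-SVP in the gas phase came out 17.2 kcal/mol too low.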